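In the alkyne `[CH:3]#[C:8]Cc1ccc(Br)cc1`, the terminal carbon C3 bears one hydrogen, and the inner carbon C8 bears a methylene group, which links it to a benzene ring with bromine para to that methylene. In the sulfenic acid `C[S:6][OH:2]`, S6 bears a methyl group and O2, and O2 bears H2. The reaction as drawn is `Brc1ccc(C[C:8]#[CH:3])cc1.C[S:6][OH:2]>>C[S@@:6]([C:8](Cc1ccc(Br)cc1)=[CH2:3])=[O:2]`. As drawn, from left to right, this step is a syn addition of a sulfenic acid to an alkyne over five centres, giving the vinyl sulfoxide. H2 leaves O2 and passes to C3: O2-H2 breaks and C3-H2 forms. In the same step C8-S6 forms, which puts sulfur on the inner carbon, the one with the methylene group, and gives the terminal carbon two hydrogens. C3-C8 is drawn triple in the alkyne and double in the product `[CH2:3]=[C:8](Cc1ccc(Br)cc1)[S@:6](C)=[O:2]`. The oxygen O2, now free of hydrogen, is drawn double to S6, and S6, which bears the methyl group, C8 and O2, is drawn with a defined configuration. The geometries are those optimised in the gas phase, and a solvent model enters by single-point energies on them; a barrier is counted from the separated molecules; barriers are told in electronic energy, at B3LYP-D3(BJ)/def2-SVP. For this step the calculation gives a barrier of 3.6 kcal/mol in the gas phase and of 7.2 kcal/mol in a conductor-like polarizable continuum model of acetonitrile, and the shift is +3.6 kcal/mol. Across the 338 steps counted in this class, the same change of medium shifts the barrier by +3.0 kcal/mol in the median, and by +2.3 kcal/mol to +3.7 kcal/mol in eight of ten; this step, itself counted, lies within that span. As for a further step of this class, the barrier in the conductor-like model of acetonitrile is estimated as the one in the gas phase plus 3.0 kcal/mol, plus or minus 0.7 kcal/mol, the span's greatest distance from the median; the margin tells how well the one medium's barrier can stand in for the other's, nothing on the continuum model's accuracy. On the present step 3.6 kcal/mol plus 3.0 kcal/mol comes out at 6.6 kcal/mol, and the calculation in the conductor-like model of acetonitrile has 7.2 kcal/mol; the gap, 0.6 kcal/mol, lies inside the margin; the barrier in the gas phase, left as it is, lies 3.6 kcal/mol from the value computed in the conductor-like model of acetonitrile.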